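`C[SiH:9](C)[C:5](c1ccc(Cl)cc1)=[O:1]`

Good morning, everyone. Today you watch one position: the group on C5. Four groups are tried there: 4-chlorophenyl, 4-(methoxycarbonyl)phenyl, 4-pyridyl and 1,3-dioxolan-2-yl. Everything else stays the same from member to member.

Here is the step for the 4-chlorophenyl member, as drawn: `C[SiH:9](C)[C:5](c1ccc(Cl)cc1)=[O:1]>>C[SiH:9](C)[O:1][C:5]c1ccc(Cl)cc1`. What do you see on the left? Si9 carries two methyl groups and a hydrogen, and it is bonded to C5, the carbon of a carbonyl group. O1 is joined to C5 through a double bond. What changes on the way to the right? The silicon atom shifts across from carbon to oxygen. Si9-O1 forms, Si9-C5 breaks, and C5-O1 drops to a single bond, all in the same step. As drawn, C5 ends up with two bonds, one to O1 and one to its group. All four members share this change.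

Now the other three reactants: `COC(=O)c1ccc([C:5](=[O:1])[SiH:9](C)C)cc1`, `C[SiH:9](C)[C:5](=[O:1])c1ccncc1` and `C[SiH:9](C)[C:5](=[O:1])C1OCCO1`. Where does the difference lie? Right at the reacting centre: the varied group is bonded directly to C5. How would you sort the four? Three of the groups are six-membered rings with three double bonds as drawn, joined to C5 through a ring carbon. In these three, look at the ring position opposite that carbon: it holds a chlorine atom in the 4-chlorophenyl member, an ester group in the 4-(methoxycarbonyl)phenyl member, and the ring nitrogen itself in the 4-pyridyl member. The 1,3-dioxolan-2-yl group stands apart: a five-membered ring with no double bond, joined to C5 through the carbon between its two oxygens.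

Three questions are open. How high is the barrier in each member? Does the reaction energy change along with it? And what does the transition state look like from member to member?

Take the barrier. Unless something else is named, an energy here is an electronic energy at ωB97M-V/def2-TZVP on geometries from B3LYP-D3(BJ)/def2-SVP in the gas phase, and a barrier is counted from the reactant at its lowest located minimum. Start with the two members whose six-membered ring carries a group opposite C5: the barrier in electronic energy above the reactant at its lowest located minimum at ωB97M-V/def2-TZVP//B3LYP-D3(BJ)/def2-SVP in the gas phase for the 4-chlorophenyl member, 29.0 kcal/mol, and that for the 4-(methoxycarbonyl)phenyl member, 29.6 kcal/mol, are about the same. Put the nitrogen into the ring and the calculation gives a 30.4 kcal/mol barrier in electronic energy above the reactant at its lowest located minimum at ωB97M-V/def2-TZVP//B3LYP-D3(BJ)/def2-SVP in the gas phase for the 4-pyridyl member. The five-membered ring remains: the highest barrier in electronic energy above the reactant at its lowest located minimum at ωB97M-V/def2-TZVP//B3LYP-D3(BJ)/def2-SVP in the gas phase in the series is 33.2 kcal/mol, for the 1,3-dioxolan-2-yl member. Across the four members you have a range of 4.2 kcal/mol between the lowest and the highest value of the barrier in electronic energy above the reactant at its lowest located minimum at ωB97M-V/def2-TZVP//B3LYP-D3(BJ)/def2-SVP in the gas phase in the series.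

Now the second question. In rising order of the reaction energy in electronic energy between the separate, relaxed molecules of the two sides at ωB97M-V/def2-TZVP//B3LYP-D3(BJ)/def2-SVP in the gas phase: the 4-chlorophenyl member, 23.7 kcal/mol, and the 4-(methoxycarbonyl)phenyl member, 24.3 kcal/mol, and the 4-pyridyl member, 24.7 kcal/mol, about the same; the 1,3-dioxolan-2-yl member, 26.7 kcal/mol.

Turn to the third question, the transition state. The bond orders are of Wiberg's kind, in the IAO basis and the charges are IAO charges, at B3LYP-D3(BJ)/def2-SVP. Where along the path does the saddle point stand? The transition state is central in all four members. At Si9, one bond is being made and one unmade. Which of the two has come further? Take the two members with a phenyl ring: at the transition state of the 4-chlorophenyl member, Si9-C5 is less advanced than Si9-O1, and at the transition state of the 4-(methoxycarbonyl)phenyl member, Si9-O1 is further along than Si9-C5.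

What do the distances look like? The optimised structures have lengths of 1.85 Å for Si9-O1 and 2.05 Å for Si9-C5 at the transition state of the 4-chlorophenyl member, and lengths of 1.85 Å for Si9-O1 and 2.05 Å for Si9-C5 at the transition state of the 4-(methoxycarbonyl)phenyl member. For the two remaining members the calculation finds lengths of 1.86 Å for Si9-O1 and 2.06 Å for Si9-C5 at the transition state of the 4-pyridyl member, and lengths of 1.87 Å for Si9-O1 and 2.06 Å for Si9-C5 at the transition state of the 1,3-dioxolan-2-yl member.

Finally, turn to O1, the atom that takes up the new bond. What charge does it carry? You find -0.48 e on O1 at the transition state of the 4-chlorophenyl member and -0.47 e on O1 at the transition state of the 4-(methoxycarbonyl)phenyl member. In the remaining two you read -0.46 e on O1 at the transition state of the 4-pyridyl member and -0.45 e on O1 at the transition state of the 1,3-dioxolan-2-yl member.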